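Look at the board with me: `c1c(c2c(CCC2)[n+]([O-:5])c1OCC)C(=O)[O-].[Br:4][CH2:7]C=C>>C1CCc2c1[n+]([O:5][CH2:7]C=C)c(OCC)cc2C([O-])=O.[Br-:4]`. The forecaster thought at once of a backside displacement in one step, with inversion at C7. What happens here is a halide displacement at carbon by an anion.

What can you read off the drawing? O5 is bound to the ring nitrogen of the substrate, and C7 carries Br4 in the allyl bromide. Across the arrow, O5-C7 forms and C7-Br4 breaks.

So how hard should this be? The forecaster argued that an uncharged nucleophile would pay a heavy penalty for separating charge. It reasoned that the carboxylate would reduce that penalty by pushing electron density toward the oxygen. It thought the ethoxy group would help too by donating into the ring. The vinyl group was thought to ease the displacement through conjugation at the transition state, and bromide should be a good leaving group. Against all this, the forecaster reasoned that the oxygen would be much weaker than a true oxyanion. And the geometry? The forecaster expected a stretched C7-Br4 bond at the saddle point, and it expected O5-C7 to be noticeably longer there than in the product. It guessed a figure for the barrier and one for each of these two lengths.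

Now to the calculation. The energies and coordinates stem from OrbMol v2, a neural network potential. Gas-phase free energy (Grimme's treatment of low modes, at 298 K and 1 atm) is meant, counted from the complex of the two partners, where nothing else is named.

How high is the climb? The computation gives a 15.8 kcal/mol barrier. The blind guess of 19.0 kcal/mol for the barrier ended up 3.2 kcal/mol too high. The barrier rests on one initial conformer.

What does the saddle point look like? GFN2-xTB supplied charges and Wiberg bond orders. Around C7 you see an O5-C7 bond order of 0.30 at the saddle point and a C7-Br4 bond order of 0.47. And the two partners? The substrate has given up charge at the saddle point, and the allyl bromide has taken up charge at the saddle point.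

Take the breaking bond, and you find a C7-Br4 separation of 1.97 Å at the path's start. The saddle point has a C7-Br4 separation of 2.49 Å in the transition structure. The guess of 2.38 Å for C7-Br4 came out 0.11 Å too short.

Next, the forming bond: the optimised structures give an O5-C7 length of 1.47 Å at the path's end and O5-C7 measuring 2.01 Å in the transition state. The forecast of 2.03 Å for O5-C7 turned out 0.02 Å too long. The potential was fitted to ωB97M-V/def2-TZVPD.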